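Notes to self on `C/[CH:9]=[CH:6]\N.[H]/N=[CH:1]/[O:3]C>>[H]/N=[CH:1]/[C@H:6](N)[C@H:9](C)[O:3]C`. Start with the groups on the reacting atoms. In `C/[CH:9]=[CH:6]\N`, C6 carries the amino group and C9 carries a methyl group, and the two carbons are joined by a double bond. In `[H]/N=[CH:1]/[O:3]C`, C1 is the imine carbon: doubly bonded to the nitrogen, singly bonded to O3, and O3 carries a methyl group of its own.

Now compare with the product `[H]/N=[CH:1]/[C@H:6](N)[C@H:9](C)[O:3]C`. C1 is attached to C6, so C1-C6 forms. O3 sits on C9, so O3-C9 forms. C1 has given up its methoxy group, so C1-O3 breaks. C6-C9 drops to a single bond. In effect the methoxy group and the imine carbon end up on neighbouring carbons of the former alkene, and both of those carbons become stereocentres. At the saddle point the reacting atoms C1, O3, C9 and C6 form a ring of four atoms.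

Questions to keep open. How high is the barrier for a step that exchanges these bonds within one four-atom ring? And how does that number differ when other levels are evaluated as single points on the stationary points optimised at B3LYP-D3(BJ)/def2-SVP?

Convention for everything below: barriers are counted from the separated molecules; unless something else is named they are given in electronic energy, in the gas phase, at B3LYP-D3(BJ)/def2-SVP.

At the geometry's own level the calculation gives a 59.2 kcal/mol barrier in electronic energy above the separated molecules at B3LYP-D3(BJ)/def2-SVP in the gas phase.

Next comes B3LYP/def2-SVP. Here the step has a 65.7 kcal/mol barrier in electronic energy above the separated molecules at B3LYP/def2-SVP//B3LYP-D3(BJ)/def2-SVP in the gas phase. As for the shift, set against B3LYP-D3(BJ)/def2-SVP, B3LYP/def2-SVP//B3LYP-D3(BJ)/def2-SVP raises the barrier, counted from the separated molecules, by 6.5 kcal/mol, both in electronic energy in the gas phase.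

Then the two levels with the other basis set, one after another. What does M06-2X/def2-TZVP say? The single points yield a 66.8 kcal/mol barrier in electronic energy above the separated molecules at M06-2X/def2-TZVP//B3LYP-D3(BJ)/def2-SVP in the gas phase. Set against B3LYP-D3(BJ)/def2-SVP, M06-2X/def2-TZVP//B3LYP-D3(BJ)/def2-SVP raises the barrier, counted from the separated molecules, by 7.6 kcal/mol, both in electronic energy in the gas phase.

The remaining level comes out with a 63.9 kcal/mol barrier in electronic energy above the separated molecules at ωB97M-V/def2-TZVP//B3LYP-D3(BJ)/def2-SVP in the gas phase. Set against B3LYP-D3(BJ)/def2-SVP, ωB97M-V/def2-TZVP//B3LYP-D3(BJ)/def2-SVP raises the barrier, counted from the separated molecules, by 4.7 kcal/mol, both in electronic energy in the gas phase.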